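Here a tertiary alcohol and an aldehyde, one methylene apart on the same chain, go over to a ketone that carries a secondary alcohol: `CC(N)[C:8](C[CH:9]=[O:2])([OH:1])[CH3:3]>>CC(N)[C:8](C[CH:9]([OH:2])[CH3:3])=[O:1]`. A class here gathers steps in which the same bonds change; in this step a carbon-carbon bond forms, a hydrogen-oxygen bond forms, a carbon-carbon bond breaks, a hydrogen-oxygen bond breaks, a carbon-oxygen single bond becomes a double bond and a carbon-oxygen double bond becomes a single bond; its fellow members are steps that start from one molecule, from two public data sets, recomputed here. Of a structure only the changing bonds, and which of them have an atom in common, decide on membership; 10 non-hydrogen atoms is the largest member's size.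

Start with the groups at the reacting atoms of the reactant. C8 is the tertiary alcohol carbon. It carries the hydroxyl oxygen O1 with its hydrogen H1, the methyl carbon C3, the methylene that links it to C9, and an aminoethyl group whose amino group sits on the carbon next to C8. C9 is the aldehyde carbon, doubly bonded to O2 and bearing one hydrogen. The methyl group passes from C8 to C9: C3-C8 breaks and C9-C3 forms. H1 passes from one oxygen to the other: O1-H1 breaks and O2-H1 forms. C8-O1 rises to a double bond, and C9-O2 drops to a single bond. At the saddle point the reacting atoms form a ring of six atoms. In the product, C8 is a ketone carbon with O1 as its carbonyl oxygen, and C9 is a secondary alcohol carbon bearing the methyl group, with O2 and H1 as its new hydroxyl group.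

The two barriers are taken from the minimum at the reactant end of the path; one level serves throughout, B3LYP-D3(BJ)/def2-SVP in the gas phase, for geometries and harmonic frequencies too; in this class one molecule passes through the saddle point. The zero-point energy is the vibrational energy left at absolute zero; the saddle point's share less the starting point's is added to the electronic barrier. This step's barrier: 63.7 kcal/mol in electronic energy, 60.3 kcal/mol with zero-point energy; the correction is -3.4 kcal/mol. Among 162 steps of this class the correction runs from -4.6 kcal/mol to -2.2 kcal/mol in four cases of five, with -3.3 kcal/mol as its median; the step told here lies inside that range. The rule to carry over: electronic barrier less 3.3 kcal/mol gives the barrier with zero-point energy, within 1.3 kcal/mol for at least four in five counted steps. The rule's answer for this step is 60.4 kcal/mol, the calculated barrier 60.3 kcal/mol; they part by 0.1 kcal/mol: inside the margin.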